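Note to self: start from what is drawn. The diazo partner is `C[CH:6]=[N+:1]=[N-:2]`. C6 carries a methyl group and one hydrogen, and it is bonded to N1, which is bonded to the terminal N2. N2 carries no group at all. The alkyne is `CC(C)(C)[C:9]#[C:7]C`. C9 carries a tert-butyl group, C7 carries a methyl group, and a triple bond joins the two. New bonds go to C6 and N2 on one side and to C7 and C9 on the other, and that leaves two ways to pair them.

Path 1 is `C[CH:6]=[N+:1]=[N-:2].CC(C)(C)[C:9]#[C:7]C>>CC(C)(C)[C:9]1=[C:7](C)[C@@H:6](C)[N:1]=[N:2]1`. Here C6-C7 forms and N2-C9 forms. The tert-butyl-bearing C9 ends up bonded to nitrogen, and the two methyl-bearing carbons, C6 and C7, end up as ring neighbours. Path 2 is `C[CH:6]=[N+:1]=[N-:2].CC(C)(C)[C:9]#[C:7]C>>CC(C)(C)[C:9]1=[C:7](C)[N:2]=[N:1][C@H:6]1C`. Here C6-C9 forms and N2-C7 forms. Now C6, with its methyl group, is bonded directly to the carbon with the tert-butyl group, and N2 sits on the carbon with the methyl group. Both products are five-membered rings made of C6, N1, N2, C7 and C9. In both, C6-N1 drops to a single bond, and the triple bond between C7 and C9 is drawn as a double bond in the ring.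

From the structures one would expect little electronic difference between C7 and C9, with a methyl group on one and a tert-butyl group on the other. The forecaster reasoned that the groups around the forming bonds would decide the pairing. The forecaster reasoned that path 1 would keep the two substituted centres apart, with the slim N2 approaching C9. Path 2 should push the methyl group on C6 into the tert-butyl group on C9. The forecaster expected that path 1 would have the lower barrier, and that the gap would come down to one contact of a tert-butyl group against a methyl group.

Here the level is ωB97M-V/def2-TZVP//B3LYP-D3(BJ)/def2-SVP in the gas phase, energies are told in electronic energy and a barrier is measured from the complex of the two partners, save where something else is named. On the order of the two paths, the blind forecast that path 1 would have the lower barrier holds: the barrier in electronic energy above the complex of the two partners at ωB97M-V/def2-TZVP//B3LYP-D3(BJ)/def2-SVP in the gas phase on path 1, 21.1 kcal/mol, is lower than that on path 2, 22.9 kcal/mol. The blind forecast of 3.0 kcal/mol for the gap by which path 1 would lie below the other, both barriers taken in electronic energy above the complex of the two partners at ωB97M-V/def2-TZVP//B3LYP-D3(BJ)/def2-SVP in the gas phase, came out 1.2 kcal/mol too large, which counts as a hit.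

Next, the saddle points themselves. At each one the reacting atoms form a ring of five atoms: C6, N1 and N2 from the diazo partner, C7 and C9 from the alkyne. To follow the new bonds I need a measure: bond orders are Wiberg bond orders in the IAO basis, at B3LYP-D3(BJ)/def2-SVP. On path 1, C6-C7 stands at 28% of its change in bond order at the transition state of path 1, and N2-C9 stands at 22% of its change in bond order. On path 2, with the other pairing, C6-C9 stands at 28% of its change in bond order at the transition state of path 2, and N2-C7 stands at 23% of its change in bond order. As for the place of the saddle points along the way, the transition state is early in both paths. Setting the forming bonds of the two paths side by side, the two paths are about the same in the mean share of their change in bond order that the two forming bonds have made and the synchronicity, all at the transition state.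

Now the fork itself. Path 1 is favoured over path 2, of the paths computed, and the barrier in electronic energy above the complex of the two partners at ωB97M-V/def2-TZVP//B3LYP-D3(BJ)/def2-SVP in the gas phase of path 2 lies 1.8 kcal/mol above that of path 1. A second pair of barriers comes from the method used for the geometries, worth keeping in these notes. Path 1 has a barrier on path 1 of 19.4 kcal/mol in electronic energy above the complex of the two partners at B3LYP-D3(BJ)/def2-SVP in the gas phase. Path 2 has a barrier on path 2 of 21.3 kcal/mol in electronic energy above the complex of the two partners at B3LYP-D3(BJ)/def2-SVP in the gas phase.

Last, the far ends of the two paths. The two products are isomers: in one C9 is bonded to N2, in the other C9 is bonded to C6. The reaction energy in electronic energy between the minima at the two ends of the path at ωB97M-V/def2-TZVP//B3LYP-D3(BJ)/def2-SVP in the gas phase on path 1, -52.7 kcal/mol, is lower than that on path 2, -51.1 kcal/mol.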